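`N#Cc1ccc([CH2:3][CH2:2][O:9][CH:4]=[O:5])cc1>>N#Cc1ccc([CH:3]=[CH2:2])cc1.[O:9]=[CH:4][OH:5]`

`C[Si](C)(C)C[CH2:3][CH2:2][O:9][CH:4]=[O:5]>>C[Si](C)(C)C[CH:3]=[CH2:2].[O:9]=[CH:4][OH:5]`

Taken from left to right as drawn, the one reaction is an ester pyrolysis (syn elimination of an acid from a carboxylic or carbonic ester) and so is the other.

Both reactions have the same reacting atoms. Each left-hand side is one molecule, a formate ester: O9 links C2 to C4, O5 is doubly bonded to C4, and H3 is bonded to C3, the neighbour of C2. Each right-hand side is two molecules: an alkene that holds C3 and C2, and formic acid, identical in both reactions, that holds C4, O5, O9 and H3. On the right-hand side, H3-O5 is a new bond, while H3-C3 and C2-O9 are gone. C3-C2 rises to a double bond, O9-C4 rises to a double bond, and C4-O5 drops to a single bond, so O9 is the carbonyl oxygen of the acid and O5 its hydroxyl oxygen. The one group that is changed is the substituent on C3. In the 4-cyanophenyl member, a ring carbon of a benzene ring is bonded to C3, and the cyano group stands para to that carbon. In the (trimethylsilyl)methyl member, a methylene carbon is bonded to C3 and carries a silicon atom with three methyl groups. On the left-hand side the group stands on C3, an atom whose bonds change; on the right-hand side it stands on the same atom, now an alkene carbon.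

One definition serves both members: right-hand side less left-hand side, taken between the separate, relaxed molecules of the two sides; the four reaction energies are electronic energies, computed for the gas phase; two reaction energies within 1.0 kcal/mol of each other are too close to call; otherwise the more negative one is named as the lower; reactants and products keep the structures optimised at B3LYP-D3(BJ)/def2-SVP, at whichever level their energy is computed.

The reaction energies at B3LYP-D3(BJ)/def2-SVP are 17.4 kcal/mol (the 4-cyanophenyl member) and 19.1 kcal/mol (the (trimethylsilyl)methyl member); the difference comes to 1.7 kcal/mol, and the lower value belongs to the 4-cyanophenyl member.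

The 4-cyanophenyl member's reaction energy at B3LYP-D3(BJ)/def2-TZVP amounts to 12.6 kcal/mol, the (trimethylsilyl)methyl member's to 13.4 kcal/mol, 0.8 kcal/mol from each other: no lower member is named.

Run the (trimethylsilyl)methyl member's reaction forwards and the 4-cyanophenyl member's backwards, on paper: the energy of that exchange is the (trimethylsilyl)methyl member's reaction energy less the 4-cyanophenyl member's.

The shifts from B3LYP-D3(BJ)/def2-SVP to B3LYP-D3(BJ)/def2-TZVP are -4.8 kcal/mol (the 4-cyanophenyl member) and -5.7 kcal/mol (the (trimethylsilyl)methyl member): the difference goes from +1.7 kcal/mol to +0.8 kcal/mol, a change of 0.9 kcal/mol.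

Within the class (156 counted pairs from 168 reactions), by size, reaction energies shift by 5.1 kcal/mol in the median and differences change by 0.4 kcal/mol; eight in ten differences change by no more than 0.8 kcal/mol; 87 pairs can be ranked at B3LYP-D3(BJ)/def2-SVP, and at B3LYP-D3(BJ)/def2-TZVP the ranking is unchanged in 76, reversed in none and lost, as too close, in 11; that count includes this pair.

If the pair is a new one of this class, the difference at B3LYP-D3(BJ)/def2-TZVP can be put equal to the one at B3LYP-D3(BJ)/def2-SVP, a rule that is off by 0.8 kcal/mol or less eight times out of ten; the lower member stays the lower in 76 of 87 pairs that can be ranked; for a single reaction energy the median shift is 5.1 kcal/mol, two times the difference's 0.4 kcal/mol or more; the counts compare one setting with the other and give no verdict on either level.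

The rule, applied to this pair, misses by 0.9 kcal/mol, outside the 0.8 kcal/mol allowed; the ranking that can be given at B3LYP-D3(BJ)/def2-SVP, with the 4-cyanophenyl member lower, is too close to call at B3LYP-D3(BJ)/def2-TZVP.

How often such an estimate holds was counted on some computed cases of the class; for further cases it may hold less often.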